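In `N/[C:9]([C:4](=O)[CH3:3])=[CH:8]\O` the central carbon C9 bears an amino group and is joined to two other reacting carbons. One is the acyl carbon C4, which carries the carbonyl oxygen and the methyl carbon C3. The other is C8, which carries a hydroxyl group and one hydrogen and is drawn with a double bond to C9.

What has to happen to reach `N[C:9](=[C:4]=O)[C@@H:8](O)[CH3:3]`? C3-C4 breaks and C3-C8 forms, and so the methyl group moves from one neighbour of C9 to the other. As drawn, C4-C9 rises to a double bond and C9-C8 drops to a single bond. C4 ends as the middle carbon of a ketene unit, and C8 ends as a carbon with four single bonds, to the methyl group, the hydroxyl group, a hydrogen and C9. The reacting atoms C3, C4, C9 and C8 form a ring of four atoms at the transition state.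

What would one expect from the structures alone? The forecaster reasoned that a saturated methyl carbon has neither a lone pair nor a pi system to support a bridging position between the two carbons. It thought that the methyl group must detach from C4 and rise before overlap with C8 could develop, so the breaking bond should change before the forming one. The forecaster pictured the methyl group sliding over continuously, so the path should have one saddle and one stage. The forecaster judged the product to be a costly cumulene that has given up the conjugation of the reactant, so the transition state should be late. The forecaster concluded that a forbidden type of shift, a cramped bridged geometry and a costly product should make the barrier very high.

Before the path is followed, two conventions are needed. On energies, unless something else is named, an energy here is an electronic energy at B3LYP-D3(BJ)/def2-SVP in the gas phase, and a barrier is counted from the minimum at the reactant end of the path. On bonding, the bond orders are of Wiberg's kind, in the IAO basis.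

Where does the methyl carbon stand between C4 and C8 on the way to the top? In the calculation, 26% into the stretch of the path in which the bonds change, the electronic energy at B3LYP-D3(BJ)/def2-SVP in the gas phase stands at 68.9 kcal/mol above the minimum at the reactant end of the path; C3-C8 is 2.29 Å long (bond order 0.11), C3-C4 is 1.89 Å long (0.72).

How high is the top? The path passes over a barrier in electronic energy above the minimum at the reactant end of the path at B3LYP-D3(BJ)/def2-SVP in the gas phase that comes to 79.1 kcal/mol. A single-point energy on the same geometries yields a barrier in electronic energy above the minimum at the reactant end of the path at ωB97M-V/def2-TZVP//B3LYP-D3(BJ)/def2-SVP in the gas phase that comes to 80.9 kcal/mol. Against the height of the path's own top, the blind forecast of 65.0 kcal/mol for the barrier in electronic energy above the minimum at the reactant end of the path at B3LYP-D3(BJ)/def2-SVP in the gas phase lies 14.1 kcal/mol under the calculated value.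

Where along the bond changes does that top lie? The blind forecast that the transition state would be late does not hold: judged by how far the bond changes have come, the transition state is central.

Which of the two bonds to the methyl carbon moves ahead of the other? As for the sequence, the forecast that C3-C4 would change before C3-C8 along the path has the numbers leaning in its favour: the bond orders on the way to the top put C3-C4 ahead, though the lead is not large enough on every measure for a firm call.

What is left to look at near the product end is the new bond of the methyl carbon to C8 and its distance from C4. There, 96% into the stretch of the path in which the bonds change, the electronic energy at B3LYP-D3(BJ)/def2-SVP in the gas phase stands at 46.5 kcal/mol above the minimum at the reactant end of the path; C3-C8 is 1.73 Å long (bond order 0.92), C3-C4 is 2.40 Å long (0.04).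

Does anything interrupt the passage between the two ends? Regarding the shape of the path, the blind forecast that the path would run in one stage holds: the path has a single stage.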